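`O=[c:1]1[o:5][c:9](-c2ccc(Cl)cc2)[n:3][s:6]1`

How much does the group on C9 shift the barrier of `O=[c:1]1[o:5][c:9](-c2ccc(Cl)cc2)[n:3][s:6]1>>O=[C:1]=[O:5].Clc1ccc([C:9]#[N+:3][S-:6])cc1`? There the group is 4-chlorophenyl; the other member of the pair is `O=[c:1]1[o:5][c:9](C2CC2)[n:3][s:6]1>>O=[C:1]=[O:5].C1CC1[C:9]#[N+:3][S-:6]`, with cyclopropyl in its place and nothing else altered. Both groups are joined to C9 through a ring carbon, one of a chlorinated benzene ring, the other of a cyclopropane ring. In both reactions the heterocycle built from C1, O5, C9, N3 and S6 comes apart: C9-O5 breaks and S6-C1 breaks. C1 leaves with O5 and its exocyclic oxygen as carbon dioxide, while C9, N3 and S6 remain linked as a chain that keeps the group. The exchanged group sits directly on C9, an atom that loses a bond. Neither atom of S6-C1 is bonded to C9. Three questions are open. How large is the effect on the barrier? What happens at C9-O5, the bond on the substituted carbon? And what happens at S6-C1, away from it?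

What follows is electronic energy at ωB97M-V/def2-TZVP on geometries from B3LYP-D3(BJ)/def2-SVP in the gas phase wherever nothing else is named, with each barrier counted from the reactant at its lowest located minimum. In the calculation, going from the 4-chlorophenyl member to the cyclopropyl member lowers the barrier in electronic energy above the reactant at its lowest located minimum at ωB97M-V/def2-TZVP//B3LYP-D3(BJ)/def2-SVP in the gas phase by 2.0 kcal/mol, from 42.0 kcal/mol to 40.0 kcal/mol.

Next come the two transition states. Bond orders are Wiberg bond orders in the IAO basis and charges are IAO charges, at B3LYP-D3(BJ)/def2-SVP. The questions run from C9-O5, on the carbon bearing the group, to S6-C1, and then to the charges on the reacting atoms. For these bonds and atoms, the two members are about the same in the C9-O5 distance, the S6-C1 distance, the charge on C9, the charge on S6, the charge on C1 and the charge on O5, all at the transition state. Which of the two breaking bonds has come further within each member? At the transition state of the 4-chlorophenyl member, S6-C1 is less advanced than C9-O5, and at the transition state of the cyclopropyl member, S6-C1 is less advanced than C9-O5. Where on the path does the saddle point lie? The transition state is late in both members. The step ends in carbon dioxide and the chain bearing the group, and the reaction energy in electronic energy between the separate, relaxed molecules of the two sides at ωB97M-V/def2-TZVP//B3LYP-D3(BJ)/def2-SVP in the gas phase for the 4-chlorophenyl member, 22.3 kcal/mol, and that for the cyclopropyl member, 22.5 kcal/mol, are about the same. One comparison of the two barriers remains: the barrier in electronic energy above the reactant at its lowest located minimum at B3LYP-D3(BJ)/def2-SVP in the gas phase for the 4-chlorophenyl member, 34.2 kcal/mol, and that for the cyclopropyl member, 34.1 kcal/mol, are about the same.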